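Both molecules carry the same five-membered ring, built from one sulfur, one nitrogen, one oxygen and two carbons, with a carbonyl group on one of the carbons. The acetyl member is `CC(=O)C(C)(C)c1nsc(=O)o1`; its step, with labels on the reacting atoms, is drawn as `CC(=O)C(C)(C)[c:5]1[n:8][s:4][c:1](=O)[o:9]1>>CC(=O)C(C)(C)[C:5]#[N+:8][S-:4].O=[C:1]=[O:9]`. On C5 stands a carbon with two methyl groups, and that same carbon holds the acetyl group. The cyanomethyl member, `CC(C)(CC#N)c1nsc(=O)o1`, has the cyanomethyl group in that place and is otherwise identical.

Two ring bonds break in the drawing, C5-O9 and S4-C1. Carbon dioxide departs with C1 and O9, while C5, N8 and S4 stay on the chain, drawn with a positive charge on N8 and a negative charge on S4. The varied group sits on the neighbour of C5. Its own atoms keep their bonds.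

What does the exchange of one group for the other do to the barrier? The level is ωB97M-V/def2-TZVP//B3LYP-D3(BJ)/def2-SVP in the gas phase and the energies are given in electronic energy, unless something else is named; a barrier is counted from the reactant at its lowest located minimum. For this pair, going from the acetyl member to the cyanomethyl member raises the barrier in electronic energy above the reactant at its lowest located minimum at ωB97M-V/def2-TZVP//B3LYP-D3(BJ)/def2-SVP in the gas phase by 1.6 kcal/mol, from 38.8 kcal/mol to 40.4 kcal/mol.

Now the transition state of each member. The varied group stands on the neighbour of C5. The bond to ask about then is C5-O9, with S4-C1 as its counterpart. Which of the two has come further in each member? By bond order is meant the Wiberg bond order in the IAO basis, at B3LYP-D3(BJ)/def2-SVP. C5-O9 is further along than S4-C1 at the transition state of the acetyl member. Turning to the cyanomethyl member, at the transition state of the cyanomethyl member, C5-O9 is further along than S4-C1.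

What about the extent of each bond's change, and how evenly the two bonds change? The two members are about the same in the mean share of their change in bond order that the two breaking bonds have made, the share of its change in bond order that C5-O9 has made, the share of its change in bond order that S4-C1 has made and the synchronicity, all at the transition state. Where on the path does the transition state stand? The transition state is late in both members.

Both steps end at separate molecules, carbon dioxide and the open chain. For these ends of the path, the reaction energy in electronic energy between the separate, relaxed molecules of the two sides at ωB97M-V/def2-TZVP//B3LYP-D3(BJ)/def2-SVP in the gas phase for the cyanomethyl member, 23.9 kcal/mol, is higher than that for the acetyl member, 22.3 kcal/mol.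

One further comparison of the two barriers remains. The barrier in electronic energy above the reactant at its lowest located minimum at B3LYP-D3(BJ)/def2-SVP in the gas phase for the acetyl member, 32.1 kcal/mol, is lower than that for the cyanomethyl member, 33.6 kcal/mol.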